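Look at this step with me, and keep the labels in view: `COC[C@@H:4]([CH3:5])[O:7][C:6](SC)=[S:8]>>COC[CH:4]=[CH2:5].CS[C:6](=[O:7])[SH:8]`. The forecaster thought of a concerted pericyclic elimination running through a cyclic transition state. The step drawn here, read from left to right, is a Chugaev elimination.

What can you read off the drawing alone? C4 carries the methoxymethyl group and the oxygen O7. C5 is a methyl carbon. C6 carries the methylthio group and the sulfur S8. H5-C5 breaks and H5-S8 forms, and C4-O7 breaks as well. C5-C4 rises to a double bond, O7-C6 rises to a double bond and C6-S8 drops to a single bond. Count round H5, C5, C4, O7, C6 and S8 and you have a ring of six atoms at the transition state.

So what would someone armed with these structures alone predict? The forecaster reasoned that S8 would act as an internal base and reach across for H5. How high should the climb be? The forecaster judged that the methoxymethyl group would neither help nor hinder much. It expected the secondary carbon C4 to give moderate stabilization to partial positive character as its bond to oxygen lengthened. The forecaster reasoned that the primary hydrogen on C5 would have no extra stabilization and would push the barrier up. It assumed that the ring could settle into a comfortable arrangement, and from all this it inferred a barrier that heating could overcome. What about the hydrogen in flight? The forecaster reasoned that transfer to a large, soft sulfur would keep both partial bonds long. The forecaster concluded that the bond changes would be spread evenly, with the transition state in the centre of the path.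

Now leave the forecast and open the calculation. The saddle point carries a single imaginary frequency of 480i cm-1. Which bonds carry that motion? H5-S8 makes up 51% of the stretching of the three forming and breaking bonds in the imaginary mode, H5-C5 makes up 32% of the stretching of the three forming and breaking bonds in the imaginary mode and C4-O7 makes up 17% of the stretching of the three forming and breaking bonds in the imaginary mode. How many stages do you meet on the way? The path has a single stage.

Start with the bond that H5 leaves. The path starts with an H5-C5 distance of 1.10 Å at the reactant end of the path, and then comes an H5-C5 distance of 1.24 Å at the transition state. The forecast of 1.38 Å for H5-C5 is 0.14 Å longer than the calculated value.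

Now look at the sulfur side of the hydrogen. The path ends on an H5-S8 distance of 1.36 Å at the product end of the path, and the saddle point has an H5-S8 distance of 1.81 Å at the transition state. The forecast of 1.62 Å for H5-S8 is 0.19 Å shorter than the calculated value.

And the bond to oxygen? The calculation takes it from a C4-O7 distance of 1.45 Å at the reactant end of the path to a C4-O7 distance of 2.11 Å at the transition state.

How far has each bond come? For that question, the bond orders are of Wiberg's kind, in the IAO basis and the charges are IAO charges, at B3LYP-D3(BJ)/def2-SVP. At the saddle point you find H5-S8 with a bond order of 0.32 at the transition state, H5-C5 with a bond order of 0.59 and C4-O7 with a bond order of 0.27. Among the remaining bonds of the ring you find C5-C4 with a bond order of 1.35, O7-C6 with a bond order of 1.52 and C6-S8 with a bond order of 1.29. Compare the charges on the oxygen: you start from O7 with a charge of -0.31 e at the reactant end of the path and reach O7 with a charge of -0.44 e at the transition state. On the sulfur you start from S8 with a charge of -0.19 e at the reactant end of the path and reach S8 with a charge of -0.17 e at the transition state. In terms of progress, H5-S8 has made 34% of its change in bond order, H5-C5 has made 39% of its change in bond order and C4-O7 has made 69% of its change in bond order. So the bond changes are spread less evenly than the forecaster expected. Over the whole set, the three forming and breaking bonds have made 47% of their change in bond order on average, with a synchronicity of 0.77 at the transition state. The blind forecast that the transition state would be central holds: this is a central transition state. Within that structure, at the transition state, H5-S8 is less advanced than C4-O7, and at the transition state, H5-C5 is less advanced than C4-O7. Along the path H5-C5 lags behind C4-O7.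

What remains is the energy. Unless something else is named, an energy here is an enthalpy at ωB97M-V/def2-TZVP on geometries from B3LYP-D3(BJ)/def2-SVP in the gas phase, and a barrier is counted from the minimum at the reactant end of the path. The two ends of the path differ by a reaction energy in enthalpy between the minima at the two ends of the path at ωB97M-V/def2-TZVP//B3LYP-D3(BJ)/def2-SVP in the gas phase that comes to 7.9 kcal/mol. And how high is the pass between them? With the saddle point and the minima on both sides kept as optimised at B3LYP-D3(BJ)/def2-SVP, the barrier in enthalpy above the minimum at the reactant end of the path in the gas phase comes to 34.2 kcal/mol at B3LYP-D3(BJ)/def2-SVP, 32.2 kcal/mol at B3LYP-D3(BJ)/def2-TZVP, 40.2 kcal/mol at M06-2X/6-311+G(d,p), 37.0 kcal/mol at PBE0-D3(BJ)/def2-SVP and 40.0 kcal/mol at ωB97M-V/def2-TZVP. The blind forecast of 33.0 kcal/mol for the barrier in enthalpy above the minimum at the reactant end of the path at ωB97M-V/def2-TZVP//B3LYP-D3(BJ)/def2-SVP in the gas phase lies 7.0 kcal/mol under the calculated value.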